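Read as drawn, `CCC(=O)[N-:1][N+:6](C)=[CH2:9].COC(=O)[CH:8]=[CH2:3]>>CCC(=O)[N:1]1[N:6](C)[CH2:9][CH2:3][C@@H:8]1C(=O)OC` puts a propanoyl group on N1, which carries the formal negative charge. N1 is bonded to N6, which carries the formal positive charge, a methyl group and the methylene end C9. On the other partner the methoxycarbonyl group sits on C8, and C3 is the unsubstituted end of the double bond.

The step drawn here, read from left to right, is a 1,3-dipolar cycloaddition of an azomethine imine to an alkene.

The new bonds C9-C3 and N1-C8 form, while C9-N6 and C3-C8 each drop to a single bond. The product is a five-membered ring that holds both nitrogens.

The forecaster reasoned that the acyl group on N1 would delocalize the negative charge of the dipole. It thought that this group would also lower the dipole's frontier orbital and raise the barrier against an unstabilized dipole. The forecaster reasoned that replacing two pi bonds with two sigma bonds and quenching the charge separation would make the step strongly exothermic. It expected the loss of the acyl delocalization and the cost of the new ring to temper that gain.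

Now the energies. As a convention, unless something else is named, an energy here is an electronic energy at ωB97M-V/def2-TZVP on geometries from B3LYP-D3(BJ)/def2-SVP in the gas phase and a barrier is counted from the separated molecules. For the exo transition state, with the ester carbonyl group s-cis to the C3-C8 double bond, the calculation gives a barrier of 6.8 kcal/mol at ωB97M-V/def2-TZVP//B3LYP-D3(BJ)/def2-SVP in the gas phase, in electronic energy, above the separated molecules. The blind forecast of 12.0 kcal/mol for the barrier in electronic energy above the separated molecules at ωB97M-V/def2-TZVP//B3LYP-D3(BJ)/def2-SVP in the gas phase proved 5.2 kcal/mol too high.

That electronic figure is only the first of several kinds of energy. Zero-point energy is the vibrational energy that a molecule retains even at absolute zero, a term that the bare electronic energy leaves out. With that term included, the same saddle point stands at a barrier of 8.5 kcal/mol at ωB97M-V/def2-TZVP//B3LYP-D3(BJ)/def2-SVP in the gas phase, in electronic energy with zero-point energy, above the separated molecules. Enthalpy brings a barrier of 7.9 kcal/mol at ωB97M-V/def2-TZVP//B3LYP-D3(BJ)/def2-SVP in the gas phase, in enthalpy, above the separated molecules. The next kind of energy yields a barrier of 22.2 kcal/mol at ωB97M-V/def2-TZVP//B3LYP-D3(BJ)/def2-SVP in the gas phase, in free energy (harmonic, 1 atm), above the separated molecules. The treatment of the low modes then leads to a barrier of 22.7 kcal/mol at ωB97M-V/def2-TZVP//B3LYP-D3(BJ)/def2-SVP in the gas phase, in free energy (low modes after Grimme, 1 atm), above the separated molecules. A change of standard state completes the series with a barrier of 20.8 kcal/mol at ωB97M-V/def2-TZVP//B3LYP-D3(BJ)/def2-SVP in the gas phase, in free energy (low modes after Grimme, 1 M), above the separated molecules.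

From where is the barrier counted? Up to this point the zero has been the separated molecules, and the complex that the two partners form offers another. That zero brings a barrier of 10.9 kcal/mol at ωB97M-V/def2-TZVP//B3LYP-D3(BJ)/def2-SVP in the gas phase, in electronic energy, above the complex of the two partners. The corresponding free-energy count is a barrier of 12.9 kcal/mol at ωB97M-V/def2-TZVP//B3LYP-D3(BJ)/def2-SVP in the gas phase, in free energy (low modes after Grimme, 1 M), above the complex of the two partners. Counted from the complex of the two partners the barrier in electronic energy at B3LYP-D3(BJ)/def2-SVP in the gas phase is 6.7 kcal/mol higher than counted from the separated molecules. Keep basis-set superposition in mind: with a double-zeta basis, partners that sit close use each other's basis functions, so the complex and the saddle point both come out a few kcal/mol too low relative to the separated molecules.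

The step leads on to the product. The minima show a reaction energy of -34.8 kcal/mol at B3LYP-D3(BJ)/def2-SVP in the gas phase, in electronic energy, between the minima at the two ends of the path. They also show a reaction energy of -39.4 kcal/mol at ωB97M-V/def2-TZVP//B3LYP-D3(BJ)/def2-SVP in the gas phase, in electronic energy, between the minima at the two ends of the path. The relaxed molecules show a reaction energy of -49.7 kcal/mol at ωB97M-V/def2-TZVP//B3LYP-D3(BJ)/def2-SVP in the gas phase, in electronic energy, between the separate, relaxed molecules of the two sides. The blind forecast of -33.0 kcal/mol for the reaction energy in electronic energy between the separate, relaxed molecules of the two sides at ωB97M-V/def2-TZVP//B3LYP-D3(BJ)/def2-SVP in the gas phase proved 16.7 kcal/mol too high.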